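Let me set the step down as drawn: `CCO[C-:9]([C:6](C)=[CH2:4])[N+:2](C)=[CH2:3]>>CCO[C:9]1=[C:6](C)[CH2:4][CH2:3][N:2]1C`

C3-C4 has to form. That is the new bond, and it joins the methylene end on N2 to the methylene end on C6. No bond breaks as drawn. N2-C3 drops to a single bond. C6-C4 drops to a single bond. C9-C6 rises to a double bond. The left side carries a formal negative charge on C9 and a formal positive charge on N2, and the right side carries neither. The ethoxy group stays on C9, and one methyl group stays on C6 and another on N2. The product `CCOC1=C(C)CCN1C` has a five-membered ring with one nitrogen in it.

As drawn, from left to right, this step is a 1,5-electrocyclisation of a C-vinyl azomethine ylide.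

Now I want a number for the saddle point of this step. A barrier is a number with conditions attached, so I ask what those conditions do. How high is the barrier under one stated set of them? How far does it move when I keep the structures and change the level of theory? How far does it move when a continuum solvent replaces the empty surroundings?

I fix my terms now: unless something else is named, an energy here is an electronic energy at ωB97M-V/def2-TZVP on geometries from B3LYP-D3(BJ)/def2-SVP in the gas phase and a barrier is counted from the reactant at its lowest located minimum. For this ring closure the calculation arrives at a barrier that comes to 5.3 kcal/mol in electronic energy above the reactant at its lowest located minimum at ωB97M-V/def2-TZVP//B3LYP-D3(BJ)/def2-SVP in the gas phase. That is my reference number, and I carry it forward.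

Next comes the level of theory. The structures stay put, and I change the method that evaluates their energies. Keeping the structures of the saddle point and of the minima on both sides as B3LYP-D3(BJ)/def2-SVP gave them, the barrier in electronic energy above the reactant at its lowest located minimum in the gas phase is 6.0 kcal/mol at B3LYP-D3(BJ)/def2-SVP, 6.8 kcal/mol at M06-2X/6-311+G(d,p), 7.2 kcal/mol at M06-2X/def2-TZVP, 6.0 kcal/mol at PBE0-D3(BJ)/def2-TZVP and 5.3 kcal/mol at ωB97M-V/def2-TZVP.

Now the shifts, one pair at a time. From B3LYP-D3(BJ)/def2-SVP to M06-2X/6-311+G(d,p)//B3LYP-D3(BJ)/def2-SVP the barrier, counted from the reactant at its lowest located minimum, moves by 0.8 kcal/mol: the two values count as about the same; both barriers are in electronic energy in the gas phase. I take the second pair. From B3LYP-D3(BJ)/def2-SVP to M06-2X/def2-TZVP//B3LYP-D3(BJ)/def2-SVP the barrier, counted from the reactant at its lowest located minimum, rises by 1.2 kcal/mol; both barriers are in electronic energy in the gas phase. I take the third pair. From B3LYP-D3(BJ)/def2-SVP to PBE0-D3(BJ)/def2-TZVP//B3LYP-D3(BJ)/def2-SVP the barrier, counted from the reactant at its lowest located minimum, moves by 0.0 kcal/mol: the two values count as about the same; both barriers are in electronic energy in the gas phase.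

The surroundings remain. I have two solvents, each treated with two continuum models, and I go through them one at a time. At B3LYP-D3(BJ)/def2-SVP, in electronic energy, a conductor-like polarizable continuum model of acetonitrile in place of the gas phase moves the barrier, counted from the reactant at its lowest located minimum, by 0.3 kcal/mol: the two values count as about the same. The second model of that solvent comes next: at B3LYP-D3(BJ)/def2-SVP, in electronic energy, the SMD (solvation model based on density) continuum model of acetonitrile in place of the gas phase moves the barrier, counted from the reactant at its lowest located minimum, by 0.8 kcal/mol: the two values count as about the same. Then I turn to the other solvent: at B3LYP-D3(BJ)/def2-SVP, in electronic energy, a conductor-like polarizable continuum model of toluene in place of the gas phase moves the barrier, counted from the reactant at its lowest located minimum, by 0.1 kcal/mol: the two values count as about the same. Its second model completes the set: at B3LYP-D3(BJ)/def2-SVP, in electronic energy, the SMD (solvation model based on density) continuum model of toluene in place of the gas phase moves the barrier, counted from the reactant at its lowest located minimum, by 0.3 kcal/mol: the two values count as about the same.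

That leaves the far end of the path, the closed ring.

The step has a reaction energy that comes to -53.7 kcal/mol in electronic energy between the minima at the two ends of the path at ωB97M-V/def2-TZVP//B3LYP-D3(BJ)/def2-SVP in the gas phase.

It has a reaction energy that comes to -46.6 kcal/mol in electronic energy between the minima at the two ends of the path at B3LYP-D3(BJ)/def2-SVP in the gas phase.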